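`COC(=O)Oc1cccc([C:1]#[N+:5][S-:9])c1.Br[C:8]#[CH:7]>>COC(=O)Oc1cccc(-[c:1]2[n:5][s:9][cH:7][c:8]2Br)c1`

`COC(=O)Oc1cccc([C:1]#[N+:5][S-:9])c1.Cl[C:8]#[CH:7]>>COC(=O)Oc1cccc(-[c:1]2[n:5][s:9][cH:7][c:8]2Cl)c1`

Taken from left to right as drawn, each of the two reactions is a 1,3-dipolar cycloaddition of a nitrile sulfide to an alkyne.

One atom separates the two reactions: the halogen on C8 is bromine in the bromo member and chlorine in the chloro member. The left-hand side of each member holds two molecules. The first, common to both members, is the nitrile sulfide, in which C1 is triple-bonded to the positively charged N5, and N5 is joined to S9, which carries the negative formal charge. C1 is attached to an aryl ring, and a methyl carbonate group stands meta to that attachment. The second molecule is the alkyne, whose triple bond joins C8, which bears the halogen, to C7, which bears a hydrogen atom. The right-hand side of each member holds one molecule with a five-membered ring. Its ring atoms are C1, N5, S9, C7 and C8. Two bonds are new on this side: C1-C8 and S9-C7. The triple bonds C1-N5 and C8-C7 are gone, each of these atom pairs now being a ring bond, and the formal charges on N5 and S9 are gone as well. The halogen is on C8 on both sides: on an alkyne carbon on the left, and on a ring carbon next to C1 on the right. The changed group therefore sits directly on an atom whose bonds change, as C8 is one end of the new bond C1-C8.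

A difference of 1.0 kcal/mol or less is too close to call; above that, the lower reaction energy is the more negative or less positive one; the reaction energies compared come from the single level B3LYP-D3(BJ)/def2-SVP, for the gas phase; both reaction energies are defined alike: the difference between the separate, relaxed molecules of the two sides, with the left-hand side subtracted; reactants and products keep the structures optimised at B3LYP-D3(BJ)/def2-SVP, where their harmonic frequencies are computed as well; the conditions behind a free energy are an ideal gas at 1 atm for each molecule, and 298.15 K; two molecules end as one in both reactions: translation and rotation are given up for vibration, a loss of entropy that the free energy counts and the electronic energy does not.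

The reaction energies in electronic energy are -83.5 kcal/mol (the bromo member) and -84.3 kcal/mol (the chloro member); the two differ by 0.8 kcal/mol: too close to call.

In free energy the reaction energy of the bromo member is -66.2 kcal/mol and that of the chloro member -67.8 kcal/mol; the difference comes to 1.6 kcal/mol, and the lower value belongs to the chloro member.

Subtracting the bromo member's reaction energy from the chloro member's gives the energy of a formal exchange: the chloro member's reaction forwards, the bromo member's backwards.

The step from electronic energy to free energy changes the reaction energy of the bromo member by +17.3 kcal/mol and that of the chloro member by +16.5 kcal/mol; the difference between the two changes by 0.8 kcal/mol, from -0.8 kcal/mol to -1.6 kcal/mol.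

The count for this class covers 363 pairs built from 281 reactions: 0.3 kcal/mol is the median size of a difference's change, 16.9 kcal/mol that of a reaction energy's shift; in eight pairs out of ten the change is 0.8 kcal/mol or less; 186 pairs can be ranked in electronic energy, and in free energy the ranking is unchanged in 170, reversed in none and lost, as too close, in 16; the pairs counted for the class include this pair.

In the case of one more pair from this class, the difference in electronic energy is kept as the estimate in free energy, with 0.8 kcal/mol either way covering eight cases out of ten; in 170 of the 186 ranked pairs the lower member stays the same; one reaction energy alone shifts by 16.9 kcal/mol in the median, at least double the 0.3 kcal/mol of a difference; the 0.8 kcal/mol reflects how the differences scatter, not how accurate the harmonic treatment is.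

In this pair the difference changes by 0.8 kcal/mol, within the rule's 0.8 kcal/mol; the call is too close in electronic energy; in free energy the lower reaction energy belongs to the chloro member.

How often such an estimate holds was counted on some computed cases of the class; for further cases it may hold less often.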